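`C/[N:5]=[C:2](\[NH2:4])[NH:1][C:8](=O)O`

Look at the three nitrogens on C2 and the carboxyl group on N1 in this step: `C/[N:5]=[C:2](\[NH2:4])[NH:1][C:8](=O)O>>C[N:5]=[C:2]=[NH:1].O=[C:8](O)[NH2:4]`. In this step, as in every member of its class, a carbon-nitrogen bond forms, two carbon-nitrogen bonds break and a carbon-nitrogen single bond becomes a double bond; the members are steps that start from one molecule, all from a public data set and recomputed here. Membership goes by the changing bonds and by which of them share an atom, not by what else the molecule bears; the largest member has 10 non-hydrogen atoms.

What is your reactant? It is a guanidine, with C2 as its central carbon. N5 is joined to C2 by a double bond and bears a methyl group. N4 is an amino group. N1 bears one hydrogen and links C2 to C8. And C8? It is the carbon of the carboxyl group, holding a carbonyl oxygen and a hydroxyl group.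

Which bonds change? The amino nitrogen N4 moves from C2 to C8: C2-N4 breaks and C8-N4 forms. N1-C8 breaks too, and N1-C2 rises to a double bond. At the saddle point N1, C2, N4 and C8 make up a four-membered ring, with N5 outside it. One molecule goes in and two come out. What is new in them? In the carbodiimide `C[N:5]=[C:2]=[NH:1]`, C2 now bears two nitrogens, each by a double bond. In the carbamic acid `[NH2:4][C:8](=O)O`, C8 now bears N4 as its amino group.

Both barriers are electronic energies in the gas phase, counted from the minimum at the reactant end of the path, on geometries from B3LYP-D3(BJ)/def2-SVP. This step's barrier is 63.5 kcal/mol at B3LYP/def2-SVP and 63.2 kcal/mol at B3LYP-D3(BJ)/def2-SVP: it moves by -0.3 kcal/mol. Of its class 162 steps are computed alike: for them that move has a median of -0.7 kcal/mol, and eight of ten lie between -1.6 kcal/mol and +0.2 kcal/mol: this step lies inside that span. The class moves by -0.7 kcal/mol in the median, by less than its allowance; on a single step the median may help or not; for a next step computed alike expect the barrier at B3LYP-D3(BJ)/def2-SVP within 0.9 kcal/mol of its barrier at B3LYP/def2-SVP plus the class's median: of the steps counted, eight of ten or more bear that out. Left as it stands, this step's 63.5 kcal/mol at B3LYP/def2-SVP lies 0.3 kcal/mol from its barrier at B3LYP-D3(BJ)/def2-SVP; with the median added the sum reads 62.8 kcal/mol and misses by 0.4 kcal/mol: within the allowance; for this one step adding the median widens the miss. This step is one of the 162 steps counted.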